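Student: How high is the barrier when this imidic acid splits into a nitrile and ethanol, and what does the step cost overall?

Here is the problem as it is set. Consider the reaction `C#C/[C:1](=[N:7]/[CH2:2]C)[OH:5]>>C#C[C:1]#[N:7].C[CH2:2][OH:5]`. Give the barrier above the reactant and the reaction energy.

The RGD1 data set gives the saddle point and the energies: electronic energies at B3LYP-D3/TZVP in the gas phase, each side as the set optimised it, each molecule on its own. Ours, on the set's geometries, are the bond orders (Wiberg, IAO basis) and the IAO charges, at B3LYP-D3(BJ)/def2-SVP. The set assigned the saddle point to this reaction with a trained classifier, and it reports no path followed from it at a DFT level.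

Begin with the drawn structures. In the reactant, C1 carries an ethynyl group and the hydroxyl oxygen O5, and it is doubly bonded to N7, which bears the ethyl group through C2. In the products, C2 sits on O5 as ethanol, and C1 and N7 are joined by a triple bond. So C2-O5 forms, C2-N7 breaks and O5-C1 breaks. The four reacting atoms C1, N7, C2 and O5 make a ring of four at the saddle point.

What kind of barrier belongs to such a ring? The forecaster reasoned that shifting a saturated carbon within a four-membered ring should be costly, with poor overlap to both nitrogen and oxygen. It reasoned that the nitrogen lone pair could begin the third bond to C1 as the oxygen departs, which should ease the cost. It also argued that two sigma bonds are given up for one new bond, so the climb should remain demanding.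

The calculation gives a barrier of 84.3 kcal/mol above the reactant. On the barrier: the blind forecast of 62.0 kcal/mol for the barrier lies 22.3 kcal/mol under the calculated value.

How stretched are the two breaking bonds? The forecaster expected the alkyl transfer to be the most demanding part, so the bond from carbon to nitrogen should be stretched considerably. It thought that the bond from C1 to oxygen would be less elongated, since lone-pair donation should compensate for its loss.

The saddle point shows 2.08 Å for C2-O5 and 2.47 Å for C2-N7 and 1.52 Å for O5-C1 at the transition state. On the bond to nitrogen: the forecast of 2.10 Å for C2-N7 is 0.37 Å shorter than the calculated value. On the bond from C1 to oxygen: the forecast of 1.85 Å for O5-C1 is 0.33 Å longer than the calculated value. In bond orders, the bond order of C2-N7 at the transition state, 0.35, is smaller than that of O5-C1, 0.73.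

For the balance of the step the calculation gives a reaction energy that comes to 10.8 kcal/mol. The way back has a 73.4 kcal/mol reverse barrier above the separate products.

In short: a barrier of 84.3 kcal/mol above the reactant at B3LYP-D3/TZVP; a reaction energy of 10.8 kcal/mol at B3LYP-D3/TZVP.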